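Which bonds change in the step `O=[C:7]=[CH:3]F.CCC[CH:1]=[O:5]>>CCC[C@@H:1]1[C@H:3](F)[C:7](=O)[O:5]1`, and what stands at its reacting atoms?

As drawn, from left to right, this step is a [2+2] cycloaddition of a ketene with a carbonyl compound to a beta-lactone.

C3-C1 forms and C7-O5 forms. C3-C7 drops to a single bond, and C1-O5 drops to a single bond. The ketene `O=[C:7]=[CH:3]F` carries an oxygen on C7, which is double-bonded to C3, and C3 bears one fluorine and one hydrogen. The aldehyde `CCC[CH:1]=[O:5]`, butanal, has its carbon C1 double-bonded to O5, and C1 bears one hydrogen and a propyl chain. The product `CCC[C@H:1]1[O:5][C:7](=O)[C@H:3]1F` holds one four-membered ring. That ring runs C1, C3, C7, O5, and C7 is the carbonyl carbon of its ester group. C1 and C3 are both stereocentres as drawn.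

Both levels are run on one set of geometries, from B3LYP-D3(BJ)/def2-SVP; reaction energies are differences between the separate, relaxed molecules of the two sides; the energies are electronic, in the gas phase. This step's reaction energy is -44.5 kcal/mol at B3LYP-D3(BJ)/def2-SVP and -38.6 kcal/mol at B3LYP-D3(BJ)/def2-TZVP; that is a shift of +5.9 kcal/mol. Over 383 counted steps of this class, shifts run from +5.4 kcal/mol to +7.4 kcal/mol in eight cases of ten, with a median of +6.3 kcal/mol; among those counted, this step lies inside that span. For a further step of this class, add 6.3 kcal/mol to its reaction energy at B3LYP-D3(BJ)/def2-SVP to estimate the one at B3LYP-D3(BJ)/def2-TZVP, with a margin of 1.1 kcal/mol, that span's farthest reach from its median; it is the shift's spread that the margin measures: how near either level comes to the true value is another matter. For this step the rule yields -44.5 kcal/mol plus 6.3 kcal/mol, that is -38.2 kcal/mol; the value computed at B3LYP-D3(BJ)/def2-TZVP is -38.6 kcal/mol; the two values lie 0.4 kcal/mol apart, inside the margin.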